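Start with the groups at the reacting atoms in `CC[N+:4](=[CH2:5])[O-:6].FC(F)[C:7]#[CH:2]>>CC[N:4]1[CH2:5][C:7](C(F)F)=[CH:2][O:6]1`. C5 is a plain methylene end with two hydrogens, double-bonded to N4. N4 carries the ethyl group and O6, with a positive formal charge on N4 and a negative one on O6. On the alkyne, C2 is the terminal carbon with its hydrogen, and C7 carries the difluoromethyl group. The step drawn here, read from left to right, is a 1,3-dipolar cycloaddition of a nitrone to an alkyne. Two bonds form, C5-C7 and O6-C2. C5-N4 drops to a single bond. C7-C2 is drawn triple on the left and double on the right. The product is a five-membered ring.

From these structures the forecaster reasoned that the difluoromethyl group pulls electron density from the triple bond. A nitrone with only hydrogens on C5 and an alkyne activated this way should meet a barrier below that of hindered aryl nitrones. The forecaster reasoned that trading a triple bond and the nitrone pi system for two sigma bonds and a ring double bond should pay off in energy.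

So how high is the climb? Convention for these notes: unless something else is named, barriers are counted from the separated molecules and given in electronic energy, in the gas phase, at ωB97M-V/def2-TZVP//B3LYP-D3(BJ)/def2-SVP. The calculation gives a barrier of 9.1 kcal/mol above the separated molecules, in electronic energy at ωB97M-V/def2-TZVP//B3LYP-D3(BJ)/def2-SVP in the gas phase. The blind forecast of 11.5 kcal/mol for the barrier in electronic energy above the separated molecules at ωB97M-V/def2-TZVP//B3LYP-D3(BJ)/def2-SVP in the gas phase turned out 2.4 kcal/mol too high.

Now the zero of that count. The reactant end of the path is a complex of the two partners, a starting point of its own. The same saddle point also carries a barrier of 14.7 kcal/mol above the complex of the two partners, in electronic energy at ωB97M-V/def2-TZVP//B3LYP-D3(BJ)/def2-SVP in the gas phase. Next, the two zeros at the level of the geometries. Counted from the complex of the two partners the barrier in electronic energy at B3LYP-D3(BJ)/def2-SVP in the gas phase is 8.3 kcal/mol higher than counted from the separated molecules. One caution: in a basis of this size each partner borrows the other's basis functions once the two are close, which lowers the complex and the transition state by a few kcal/mol against the separated molecules (basis-set superposition).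

Now swap the level and keep the structures: with the saddle point and the minima on both sides kept as optimised at B3LYP-D3(BJ)/def2-SVP, the barrier in electronic energy above the separated molecules in the gas phase comes to 3.5 kcal/mol at B3LYP-D3(BJ)/def2-SVP, 9.8 kcal/mol at B3LYP/6-31G(d), 6.8 kcal/mol at PBE0-D3(BJ)/def2-TZVP, 11.0 kcal/mol at ωB97X-D/def2-TZVP and 9.1 kcal/mol at ωB97M-V/def2-TZVP. Written as a shift, from B3LYP-D3(BJ)/def2-SVP to B3LYP/6-31G(d)//B3LYP-D3(BJ)/def2-SVP the barrier, counted from the separated molecules, rises by 6.3 kcal/mol; both barriers are in electronic energy in the gas phase. Likewise, from B3LYP-D3(BJ)/def2-SVP to PBE0-D3(BJ)/def2-TZVP//B3LYP-D3(BJ)/def2-SVP the barrier, counted from the separated molecules, rises by 3.3 kcal/mol; both barriers are in electronic energy in the gas phase. In the same way, from B3LYP-D3(BJ)/def2-SVP to ωB97X-D/def2-TZVP//B3LYP-D3(BJ)/def2-SVP the barrier, counted from the separated molecules, rises by 7.5 kcal/mol; both barriers are in electronic energy in the gas phase.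

The continuum media come last. The barrier, counted from the separated molecules, rises by 1.8 kcal/mol on the way from the gas phase into a conductor-like polarizable continuum model of toluene, at B3LYP-D3(BJ)/def2-SVP, in electronic energy, and the barrier, counted from the separated molecules, rises by 1.2 kcal/mol on the way from the gas phase into the SMD (solvation model based on density) continuum model of toluene, at B3LYP-D3(BJ)/def2-SVP, in electronic energy. Next, the barrier, counted from the separated molecules, rises by 3.4 kcal/mol on the way from the gas phase into a conductor-like polarizable continuum model of acetonitrile, at B3LYP-D3(BJ)/def2-SVP, in electronic energy, and the barrier, counted from the separated molecules, rises by 2.1 kcal/mol on the way from the gas phase into the SMD (solvation model based on density) continuum model of acetonitrile, at B3LYP-D3(BJ)/def2-SVP, in electronic energy.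

That leaves where the step leads, the ring `CCN1CC(C(F)F)=CO1`. The two sides show a -55.8 kcal/mol reaction energy between the separate, relaxed molecules of the two sides, in electronic energy at ωB97M-V/def2-TZVP//B3LYP-D3(BJ)/def2-SVP in the gas phase. The blind forecast of -44.0 kcal/mol for the reaction energy in electronic energy between the separate, relaxed molecules of the two sides at ωB97M-V/def2-TZVP//B3LYP-D3(BJ)/def2-SVP in the gas phase turned out 11.8 kcal/mol too high. The path shows a -49.2 kcal/mol reaction energy between the minima at the two ends of the path, in electronic energy at ωB97M-V/def2-TZVP//B3LYP-D3(BJ)/def2-SVP in the gas phase. Its ends also show a -47.1 kcal/mol reaction energy between the minima at the two ends of the path, in electronic energy at B3LYP-D3(BJ)/def2-SVP in the gas phase.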